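The forecaster saw two drawings, the list of bonds that change, the level of theory and the medium; it saw no geometry, no energy and no bond order. The reactant is `C/[CH:3]=[CH:1]\[CH:8](O)[NH:7]C` and the product is `C[CH:3](/[CH:1]=[CH:8]/O)[NH:7]C`. In the reactant N7 is bonded to C8, the carbon that also bears the hydroxyl group, and a double bond joins C1 and C3. In the product N7 is bonded to C3, and the double bond joins C8 and C1. Between the two drawings N7-C3 forms and C8-N7 breaks. C1-C3 drops to a single bond, and C8-C1 rises to a double bond. Everything stays within one molecule, and the four reacting atoms N7, C8, C1 and C3 make up a ring at the transition state.

The forecaster pictured the nitrogen bridging the three-carbon unit at roughly equal distances from its two outer carbons. It reasoned that a shift of this kind on three carbons is electronically unfavourable as a single closed-shell event, so that the barrier should be high. The forecaster thought that the hydroxyl group could support positive character at its carbon as the nitrogen departs, and that this should bring the barrier down somewhat. It reasoned that the gas phase would offer nothing to support a separation of charge, so that the relief should stay limited. The forecaster judged that the two sides should be close in energy, so that the transition state should be central. Both partial bonds to nitrogen were expected to be long and alike. The breaking bond was expected to be a little the shorter, because the forecaster thought that the hydroxyl-bearing carbon would help to keep the departing nitrogen.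

Now the geometry. At the saddle point the calculation gives N7-C3 at 1.79 Å and C8-N7 at 1.64 Å at the transition state. For what follows, charges are IAO charges and bond orders are Wiberg bond orders in the IAO basis, at B3LYP-D3(BJ)/def2-SVP on the data set's geometries. On how much each of the two bonds has changed: N7-C3 has made 62% of its change in bond order at the transition state, and C8-N7 has made 24% of its change in bond order. The carbon frame of the ring shows C1-C3 with a bond order of 1.23 and C8-C1 with a bond order of 1.09. The calculation puts 0.21 e on C8 and -0.25 e on N7.

Next the energies, and a word on convention: energies are given in electronic energy at B3LYP-D3/TZVP in the gas phase, unless something else is named, and a barrier is counted from the reactant as the data set optimised it on its own. The RGD1 data set reports no path followed from this saddle point at a DFT level; it assigned the saddle point to this reaction with a trained classifier; the energies, at B3LYP-D3/TZVP, are the set's own, and the bond orders and charges are ours, at B3LYP-D3(BJ)/def2-SVP on the set's geometries. The calculation gives a barrier in electronic energy at B3LYP-D3/TZVP in the gas phase (above the reactant as the data set optimised it on its own) that comes to 68.2 kcal/mol. Between the two sides it gives a reaction energy of 2.4 kcal/mol in electronic energy at B3LYP-D3/TZVP in the gas phase (between the molecules of the two sides, each as the data set optimised it on its own). For the way back it gives a 65.8 kcal/mol reverse barrier in electronic energy at B3LYP-D3/TZVP in the gas phase (above the product as the data set optimised it on its own).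

The verdicts come item by item. On the forming bond: the blind forecast of 2.20 Å for N7-C3 at the transition state was 0.41 Å too long. On the breaking bond: the forecast of 2.10 Å for C8-N7 was 0.46 Å too long. On the position of the transition state: the blind forecast that the transition state would be central holds: the transition state is central. On the barrier: the blind forecast of 40.0 kcal/mol for the barrier in electronic energy at B3LYP-D3/TZVP in the gas phase (above the reactant as the data set optimised it on its own) was 28.2 kcal/mol too low.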